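The bonds to be made are what I look for, and I read them off the step as drawn: `c1ccc([CH:3]=[N+:1]=[N-:7])cc1.FC(F)C[C:8]#[CH:5]>>FC(F)C[C:8]1=[CH:5][N:7]=[N:1][C@H:3]1c1ccccc1`. C3-C8 forms. N7-C5 forms. C3 is the diazo carbon, and it carries the phenyl ring and one hydrogen. N7 is the terminal nitrogen of the diazo group, and N1 is the central one. C8 is the inner alkyne carbon, and it carries the chain with the two fluorine atoms. C5 is the terminal alkyne carbon. Now the drawn bonds that change. C3-N1 drops to a single bond. The C8-C5 triple bond drops to a double bond. N7-N1 is drawn double on both sides, and I give it no change of my own. In the product C3 is joined to C8, C8 to C5, C5 to N7, N7 to N1 and N1 to C3, so a ring of five atoms closes. As drawn, from left to right, this step is a 1,3-dipolar cycloaddition of a diazo compound to an alkyne.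

At the saddle point the reacting atoms form a ring of five atoms. That saddle point and the minima on both sides were optimised at B3LYP-D3(BJ)/def2-SVP. Every other level here is a single point on those geometries. What does each of those levels do to the barrier? How high is the barrier at each one? I need my convention before I answer. Unless something else is named, barriers are counted from the separated molecules and given in electronic energy, in the gas phase, at B3LYP-D3(BJ)/def2-SVP.

I go through the levels in the order of their names, starting with the pair that differ in basis set alone. For the opening member of that pair, in electronic energy in the gas phase, the change from B3LYP-D3(BJ)/def2-SVP to ωB97X-D/def2-SVP//B3LYP-D3(BJ)/def2-SVP raises the barrier, counted from the separated molecules, by 3.4 kcal/mol. For its partner, in electronic energy in the gas phase, the change from B3LYP-D3(BJ)/def2-SVP to ωB97X-D/6-311+G(d,p)//B3LYP-D3(BJ)/def2-SVP raises the barrier, counted from the separated molecules, by 4.9 kcal/mol. And for the remaining level, in electronic energy in the gas phase, the change from B3LYP-D3(BJ)/def2-SVP to ωB97M-V/def2-TZVP//B3LYP-D3(BJ)/def2-SVP raises the barrier, counted from the separated molecules, by 5.0 kcal/mol.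

Those are the shifts. Now I write down the heights themselves, keeping the same order. My starting point is a barrier of 10.0 kcal/mol in electronic energy above the separated molecules at B3LYP-D3(BJ)/def2-SVP in the gas phase. Then comes a barrier of 13.4 kcal/mol in electronic energy above the separated molecules at ωB97X-D/def2-SVP//B3LYP-D3(BJ)/def2-SVP in the gas phase. Next I note a barrier of 14.9 kcal/mol in electronic energy above the separated molecules at ωB97X-D/6-311+G(d,p)//B3LYP-D3(BJ)/def2-SVP in the gas phase. The remaining entry is a barrier of 15.0 kcal/mol in electronic energy above the separated molecules at ωB97M-V/def2-TZVP//B3LYP-D3(BJ)/def2-SVP in the gas phase.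

One question is left: what separates the two ends of the step, the starting molecules and the closed ring? I keep the same order here too. I begin with a reaction energy of -51.8 kcal/mol in electronic energy between the separate, relaxed molecules of the two sides at B3LYP-D3(BJ)/def2-SVP in the gas phase. Then comes a reaction energy of -58.3 kcal/mol in electronic energy between the separate, relaxed molecules of the two sides at ωB97X-D/def2-SVP//B3LYP-D3(BJ)/def2-SVP in the gas phase. Next I note a reaction energy of -54.9 kcal/mol in electronic energy between the separate, relaxed molecules of the two sides at ωB97X-D/6-311+G(d,p)//B3LYP-D3(BJ)/def2-SVP in the gas phase. I close with a reaction energy of -54.0 kcal/mol in electronic energy between the separate, relaxed molecules of the two sides at ωB97M-V/def2-TZVP//B3LYP-D3(BJ)/def2-SVP in the gas phase.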